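`CC[C:7](=[O:9])/[C:3](F)=[C:4](/C)[O:5][C:2](C)=O>>CC/[C:7]([O:9][C:2](C)=O)=[C:3](\F)[C:4](C)=[O:5]`

`CC[C:7](=[O:9])/[C:3](C(F)(F)F)=[C:4](/C)[O:5][C:2](C)=O>>CC/[C:7]([O:9][C:2](C)=O)=[C:3](\C(F)(F)F)[C:4](C)=[O:5]`

The two reactions drawn here belong to one class: read from left to right, each is a 1,5-shift of an acyl group between the two oxygens of an enol ester of a 1,3-dicarbonyl compound.

One thing differs between the two starting materials: the substituent on C3. The fluoro member has a fluorine atom there, and the trifluoromethyl member has a trifluoromethyl group, joined to C3 through its carbon. The rest of the skeleton is the same in both. Each molecule is a small open-chain enol acetate. C7 is a ketone carbon, double-bonded to O9 and carrying an ethyl group. C7 is joined to C3, and C3 is double-bonded to C4. C4 carries a methyl group and O5, and O5 carries the acetyl group, whose carbonyl carbon is C2.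

The bond changes are the same in both members. The acetyl group changes oxygens: O9-C2 forms and O5-C2 breaks. Along the chain between the two oxygens, C4-O5 rises to a double bond, O9-C7 drops to a single bond, C3-C4 drops to a single bond and C7-C3 rises to a double bond.

C3 is an atom of neither O9-C2 nor O5-C2. It is the middle carbon of the chain, next to C7 and C4, the carbons that carry O9 and O5, and it stands two bonds from each of those oxygens. It is an atom of both C7-C3 and C3-C4.

Each product is an enol acetate with the acetyl group on O9 at the ethyl end, and C4 is now the carbon of a methyl ketone. The fluorine atom or the trifluoromethyl group stays on C3.

Either member's barrier starts from the reactant at its lowest located minimum; no lower barrier is named where the two lie within 1.0 kcal/mol; the barriers are given in electronic energy, all of them at B3LYP-D3(BJ)/def2-SVP; the energies in both media rest on the geometries optimised in the gas phase. The fluoro member comes to a barrier of 15.8 kcal/mol in the gas phase, the trifluoromethyl member to one of 10.1 kcal/mol: the two lie 5.7 kcal/mol apart, and the trifluoromethyl member has the lower barrier. The barriers in a conductor-like polarizable continuum model of acetonitrile are 16.1 kcal/mol for the fluoro member and 10.4 kcal/mol for the trifluoromethyl member, a gap of 5.7 kcal/mol with the trifluoromethyl member as the lower. From the gas phase to the conductor-like model of acetonitrile the fluoro member's barrier moves by +0.3 kcal/mol and the trifluoromethyl member's by +0.3 kcal/mol; the gap, the trifluoromethyl member's barrier less the fluoro member's, stays at -5.7 kcal/mol: unchanged to the tenth. Over 311 counted pairs, made of 235 reactions of this class, by size, the median move is 0.5 kcal/mol for a barrier and 0.3 kcal/mol for a gap, and eight gaps of ten move by 0.8 kcal/mol or less; among the 175 pairs with a called gap in the gas phase the order is the same in the conductor-like model of acetonitrile for 149, the other way round for none and too close to call for 26; this pair is among those counted. As for a further pair of this class, the estimate of the gap in the conductor-like model of acetonitrile is the gap in the gas phase, to within 0.8 kcal/mol in eight cases of ten; against a gap's 0.3 kcal/mol, a barrier's own median move is 0.5 kcal/mol: more, but not twice as much; these numbers are on the change of medium alone, not on how true the continuum model is. For this pair the gap's move is 0.0 kcal/mol: within the 0.8 kcal/mol that covers eight cases of ten; the trifluoromethyl member has the lower barrier in the gas phase and in the conductor-like model of acetonitrile alike: the order holds.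

How often such an estimate holds was counted on some computed cases of the class; for further cases it may hold less often.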